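In the reaction `CC(C)[C@@H:7]1[C:9](=O)[CH:5]=[C:1]1Cl>>CC(C)/[CH:7]=[C:1](/Cl)[CH:5]=[C:9]=O`, an isopropyl group sits on C7 and a chlorine atom on C1, and these two carbons are neighbours. The step drawn here, read from left to right, is an electrocyclic ring opening of a cyclobutenone to a vinylketene. The reactant `CC(C)[C@@H:7]1[C:9](=O)[CH:5]=[C:1]1Cl` is a four-membered carbocycle that holds a ketone. Its carbonyl carbon C9 is bonded to C7 and to C5; C5 bears a hydrogen and is double-bonded to C1; C7, a stereocentre, also bears a hydrogen. The product `CC(C)/[CH:7]=[C:1](/Cl)[CH:5]=[C:9]=O` is an open chain with no ring. The C9-C7 bond breaks, and no new bond joins atoms that were apart in the reactant. C1-C7 rises to a double bond, C9-C5 rises to a double bond, and C5-C1 drops to a single bond. C9 then stands between C5 and the oxygen, double-bonded to both, and C7 is a stereocentre no longer. Each reaction energy is taken between the reactant and the product, each at its lowest located minimum; the geometries come from B3LYP-D3(BJ)/def2-SVP and stay the same at both levels; all energies are electronic energies in the gas phase. This step's reaction energy reads -1.9 kcal/mol at B3LYP-D3(BJ)/def2-SVP and 0.0 kcal/mol at ωB97M-V/def2-TZVP: the reaction energy shifts by +1.9 kcal/mol. Among the 919 steps counted for this class, shifts run from +1.2 kcal/mol to +4.1 kcal/mol in eight cases of ten, with a median of +2.6 kcal/mol; among those counted, this step lies inside that span. Given a further step of the class, the estimate of the reaction energy at ωB97M-V/def2-TZVP is the value at B3LYP-D3(BJ)/def2-SVP plus 2.6 kcal/mol, usually to within 1.5 kcal/mol, that span's farthest reach from its median; that margin is on the change of level alone. Worked on this step, -1.9 kcal/mol plus 2.6 kcal/mol makes 0.7 kcal/mol, where ωB97M-V/def2-TZVP gives 0.0 kcal/mol, a gap of 0.7 kcal/mol, inside the margin.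

How often such an estimate holds was counted on some computed cases of the class; for further cases it may hold less often.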